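`CC(C)C[C:4](=[O:7])[SiH:6](C)C`

Let us start at the board with what is drawn. C4 is a carbonyl carbon: it carries an isobutyl group, a double bond to O7, and Si6. Si6 in turn carries two methyl groups and a hydrogen. We write the step as `CC(C)C[C:4](=[O:7])[SiH:6](C)C>>CC(C)C[C:4][O:7][SiH:6](C)C`. The step drawn here, read from left to right, is a 1,2-shift of silicon from carbon to oxygen in an acylsilane. Reading the two sides, we see that Si6-O7 forms, Si6-C4 breaks and C4-O7 drops to a single bond. The isobutyl group stays on C4 on both sides, and Si6 keeps its two methyl groups and its hydrogen. On the right, C4 holds two bonds, one to the isobutyl group and one to O7.

Now we retell what a forecaster made of these structures. The forecaster reasoned that silicon would shift through a bridged arrangement over the carbon-oxygen bond. It expected the two bonds at silicon to change in a coupled way, with neither ahead of the other. The forecaster pictured a single smooth stage with one transition state and no hidden intermediate. The price of a divalent carbon should place the product well above the reactant. The forecaster concluded that the transition state should therefore look like the product, a late one. It guessed a figure for the barrier from this uphill step and the flexible silicon shift.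

So we walk along the path. What follows is electronic energy at B3LYP-D3(BJ)/def2-SVP in the gas phase, with each barrier counted from the minimum at the reactant end of the path, wherever nothing else is named. Bond orders are Wiberg bond orders in the IAO basis and charges are IAO charges. We put a finger on Si6 and on its bonds to O7 and C4. The point at 2% of the stretch of the path in which the bonds change has an electronic energy at B3LYP-D3(BJ)/def2-SVP in the gas phase of 26.4 kcal/mol above the minimum at the reactant end of the path, with 2.21 Å for Si6-O7 (bond order 0.12), 1.93 Å for Si6-C4 (0.81).

Where on this stretch does the transition state lie? 39% of the stretch of the path in which the bonds change lies before the transition state.

How high is the transition state? The calculation finds a 29.9 kcal/mol barrier in electronic energy above the minimum at the reactant end of the path at ωB97M-V/def2-TZVP//B3LYP-D3(BJ)/def2-SVP in the gas phase. The path itself carries a 36.8 kcal/mol barrier in electronic energy above the minimum at the reactant end of the path at B3LYP-D3(BJ)/def2-SVP in the gas phase. The blind forecast of 28.0 kcal/mol for the barrier in electronic energy above the minimum at the reactant end of the path at B3LYP-D3(BJ)/def2-SVP in the gas phase lies 8.8 kcal/mol under the calculated value.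

How far have the two bonds come at that point? The blind forecast that the transition state would be late does not hold: at the transition state the two forming and breaking bonds stand, on average, at 55% of their change in bond order; under 40% counts as early and over 60% as late, so it is central; the per cent of the stretch measures something else, the place on the way.

In what order do the two bonds at Si6 change? Si6-O7 has made half of its change by 31% of the stretch of the path in which the bonds change, and Si6-C4 has made half of its change by 41% of that stretch. The blind forecast that the two bonds would change together along the path has the numbers leaning against it: they put Si6-O7 ahead, though not by enough on every measure for a firm call.

As for the shape of the path, the forecast that the path would run in one stage holds: along the path the bonds change in one stage.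

We go back to Si6 and to its bonds to O7 and C4. The point at 99% of the stretch of the path in which the bonds change has an electronic energy at B3LYP-D3(BJ)/def2-SVP in the gas phase of 32.8 kcal/mol above the minimum at the reactant end of the path, with 1.76 Å for Si6-O7 (bond order 0.63), 2.46 Å for Si6-C4 (0.10). For the step as drawn, the calculation has a 31.4 kcal/mol reaction energy in electronic energy between the minima at the two ends of the path at B3LYP-D3(BJ)/def2-SVP in the gas phase.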